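We begin at the reactant end of the path, with the two partners on the board and every bond as drawn: `CN=C=Nc1cccc(F)c1` and `O=CO`. Written out with its labels, the whole step is `C[N:1]=[C:8]=[N:5]c1cccc(F)c1.[O:3]=[CH:4][OH:2]>>C/[N:1]=[C:8](/[NH:5]c1cccc(F)c1)[O:3][CH:4]=[O:2]`. The step drawn here, read from left to right, is an addition of a carboxylic acid to a carbodiimide over a ring of six, giving the O-acylisourea.

Let us read the atoms off the drawing. In the carbodiimide, C8 is the central carbon. It carries a double bond to N1, which bears the methyl group, and a double bond to N5, which bears the fluorophenyl ring. In the acid, C4 carries a hydrogen, a double bond to O3 and a single bond to O2, and O2 holds H2. Now the right-hand side of the drawing. There the former H2 stands on N5, O3 is joined to C8, and C4 keeps both of its oxygens. Two bonds form, N5-H2 and C8-O3, and one breaks, O2-H2. In the same drawing, N5-C8 drops to a single bond, O3-C4 drops to a single bond, and C4-O2 rises to a double bond.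

We fix our terms now. What follows is electronic energy at B3LYP-D3(BJ)/def2-SVP in the gas phase, with each barrier counted from the complex of the two partners, wherever nothing else is named. By bond order is meant the Wiberg bond order in the IAO basis.

The three bonds to watch are N5-H2, C8-O3 and O2-H2. The point at 5% of the stretch of the path in which the bonds change has an electronic energy at B3LYP-D3(BJ)/def2-SVP in the gas phase of 4.9 kcal/mol above the complex of the two partners, with 1.63 Å for N5-H2 (bond order 0.17), 2.47 Å for C8-O3 (0.03), 1.01 Å for O2-H2 (0.68).

We go on along the path toward the top of the climb. Where does the transition state lie? The transition state comes at 46% of the stretch of the path in which the bonds change. Judged by how far the bond changes have come at the transition state, 47% on average (under 40% early, over 60% late), the transition state is central; the per cent of the stretch says where it lies on the way, which is another measure. How high is it? For the climb, the calculation finds a barrier of 15.3 kcal/mol in electronic energy above the complex of the two partners at B3LYP-D3(BJ)/def2-SVP in the gas phase. Beside it stands a barrier of 17.1 kcal/mol in electronic energy above the complex of the two partners at ωB97M-V/def2-TZVP//B3LYP-D3(BJ)/def2-SVP in the gas phase.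

Now the three bonds at that saddle point. Which of the two new bonds has come further there? At the transition state, C8-O3 is less advanced than N5-H2. And where does O2-H2 stand? O2-H2 is further along than C8-O3 at the transition state, and O2-H2 and N5-H2 are about equally far along at the transition state.

Do the bonds change together or one after the other? Along the path N5-H2 changes before C8-O3, and along the path O2-H2 changes before C8-O3. How do O2-H2 and N5-H2 move against each other? Along the path O2-H2 and N5-H2 change together. At what place on the stretch has each of the three bonds reached the middle of its change? N5-H2 has made half of its change by 45% of the stretch of the path in which the bonds change, O2-H2 has made half of its change by 45% of that stretch, and C8-O3 has made half of its change by 64% of that stretch. The path runs in one stage.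

We look once more at H2, with its neighbours N5 and O2, and at C8 with O3. The point at 50% of the stretch of the path in which the bonds change has an electronic energy at B3LYP-D3(BJ)/def2-SVP in the gas phase of 15.0 kcal/mol above the complex of the two partners, with 1.13 Å for N5-H2 (bond order 0.60), 2.05 Å for C8-O3 (0.29), 1.39 Å for O2-H2 (0.27). From the point at 50% of that stretch the energy has 19.9 kcal/mol yet to fall to the minimum at the product end of the path. The calculation gives a reaction energy of -4.9 kcal/mol in electronic energy between the minima at the two ends of the path at B3LYP-D3(BJ)/def2-SVP in the gas phase.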